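Which bonds change in `Cc1cn[c:3]([O:7]/[CH:9]=[N:5]/C)nc1>>Cc1cn[c:3]([N:5](C)[CH:9]=[O:7])nc1`, and how high is the barrier of this step?

The bond to be made is C3-N5, and the bond to be broken is C3-O7. As drawn, from left to right, this step is a Chapman rearrangement.

Start with the reactant, `C/[N:5]=[CH:9]/[O:7][c:3]1ncc(C)cn1`. Its core is a pyrimidine ring: six ring atoms, four of them carbon and two of them nitrogen. C3 is the ring carbon that stands between the two ring nitrogens, and a methyl group is attached to the ring carbon across from it. The two remaining ring carbons each carry a hydrogen. Outside the ring, C3 bears O7, O7 is bonded to C9, and C9 carries one hydrogen and a double bond to N5. N5 bears a methyl group and has no bond to the ring. The four reacting atoms therefore form an open chain, C3, O7, C9, N5, with C3 at one end and N5 at the other.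

Now take the changes one at a time. C3-N5 is a new bond that joins the two ends of that chain, and C3-O7 is lost. O7-C9 rises to a double bond, and C9-N5 drops to a single bond. The pyrimidine ring, both methyl groups and the hydrogen on C9 keep their bonds, and no other molecule takes part, so reactant and product are isomers. The product, `Cc1cn[c:3]([N:5](C)[CH:9]=[O:7])nc1`, is a formamide: N5 bears C3, C9 and its methyl group, and O7 is bonded to C9 alone.

Electronic energies in the gas phase, barriers from the reactant at its lowest located minimum; both levels on geometries from B3LYP-D3(BJ)/def2-SVP. At M06-2X/def2-TZVP this step's barrier is 39.2 kcal/mol, at ωB97M-V/def2-TZVP 36.8 kcal/mol: a move by -2.4 kcal/mol. For that change the class's median is -3.0 kcal/mol over 102 steps computed alike; eight of ten lie between -3.7 kcal/mol and -2.7 kcal/mol; this step lies over the upper end of that span. The barrier at M06-2X/def2-TZVP with the class's median added came within 0.7 kcal/mol of the barrier at ωB97M-V/def2-TZVP in eight of ten or more of these steps: allow for as much on a next step of the class. On this step itself 39.2 kcal/mol with the median added gives 36.2 kcal/mol, 0.6 kcal/mol from the 36.8 kcal/mol at ωB97M-V/def2-TZVP: within that allowance.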